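What the forecaster could see was the drawing of the reaction: `COC[C:3]1=[CH:1][CH2:8][N:5]=[N:2][C@H:6]1C>>COC/[C:3]([CH:1]=[CH2:8])=[CH:6]\C.[N:5]#[N:2]`. It also had the list of bonds that change, the method and the medium. What it could not see was any number from the calculation, be it an energy, a distance or a bond order. As drawn, from left to right, this step is a retro-Diels-Alder loss of dinitrogen from a 3,6-dihydropyridazine to a diene.

Read the left side atom by atom. The ring has six members: C3, C1, C8, N5, N2 and C6. C3 and C1 share the carbon-carbon double bond, and N5 and N2 share the nitrogen-nitrogen double bond. C8 is a plain methylene between C1 and N5. C6 sits between N2 and C3, and it bears a methyl group and one hydrogen. C3 bears the methoxymethyl group. On the right side the two nitrogens have left as dinitrogen, so C8-N5 and C6-N2 must break. C8-C1 and C3-C6 rise to double bonds, C1-C3 drops to a single bond, and N2-N5 becomes the triple bond of dinitrogen. The open chain that stays behind is a diene running through C8, C1, C3 and C6, with the methoxymethyl group still on C3.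

The forecaster reasoned that losing dinitrogen and gaining a conjugated diene would make the step strongly downhill. From this it expected an early transition state. The forecaster thought that a ring of this kind would shed dinitrogen readily on gentle warming, and it guessed its barrier from that. The forecaster judged that the two breaking bonds would differ. Cleavage at C6 should leave a better-stabilised centre, partly radical or cationic, and C6-N2 should stand longer at the transition state. The forecaster reasoned that the unsubstituted methylene C8 would give no such help, and that C8-N5 would stand shorter.

Now to the computed path. The level is ωB97M-V/def2-TZVP//B3LYP-D3(BJ)/def2-SVP in the gas phase and the energies are given in enthalpy, unless something else is named; a barrier is counted from the minimum at the reactant end of the path. Start with the energy of the whole step. The calculation gives a -34.7 kcal/mol reaction energy in enthalpy between the minima at the two ends of the path at ωB97M-V/def2-TZVP//B3LYP-D3(BJ)/def2-SVP in the gas phase. How high is the climb on the way there? The computed path has a 10.4 kcal/mol barrier in enthalpy above the minimum at the reactant end of the path at ωB97M-V/def2-TZVP//B3LYP-D3(BJ)/def2-SVP in the gas phase. The blind forecast of 24.0 kcal/mol for the barrier in enthalpy above the minimum at the reactant end of the path at ωB97M-V/def2-TZVP//B3LYP-D3(BJ)/def2-SVP in the gas phase came out 13.6 kcal/mol too high.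

Then the structure at the top of that climb. The motion across the top has a single imaginary frequency of 522i cm-1. Of the stretching of the two breaking bonds in the imaginary mode, C8-N5 makes up 55%.

Now the distances, one bond at a time, beginning at the methylene end. The bond to that carbon has a C8-N5 distance of 1.51 Å at the reactant end of the path and a C8-N5 distance of 1.83 Å at the transition state. The forecast of 2.00 Å for C8-N5 came out 0.17 Å too long. The bond to the methyl-bearing carbon comes next, with a C6-N2 distance of 1.52 Å at the reactant end of the path and a C6-N2 distance of 1.84 Å at the transition state. The forecast of 2.15 Å for C6-N2 came out 0.31 Å too long. Side by side, C8-N5 at the transition state, 1.83 Å, and C6-N2, 1.84 Å, are about the same.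

Distances give one view of the ring opening, and bond orders give another. Bond orders are Wiberg bond orders in the IAO basis and charges are IAO charges, at B3LYP-D3(BJ)/def2-SVP. The pair that breaks shows C8-N5 with a bond order of 0.59 at the transition state and C6-N2 with a bond order of 0.57. The two outer carbon-carbon links show C8-C1 with a bond order of 1.29 and C3-C6 with a bond order of 1.24. Between them sits C1-C3 with a bond order of 1.54, and the nitrogen pair shows N2-N5 with a bond order of 2.35. Along the path the bonds change in one stage, and along the path C6-N2 and C8-N5 change together. How far have the two carbon-nitrogen bonds come? At the transition state, C6-N2 and C8-N5 are about equally far along. On average the two breaking bonds stand at 38% of their change in bond order at the transition state. The blind forecast that the transition state would be early holds: the transition state is early.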